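Which bonds have to be made and broken in `CC(=O)[C@@H:8]1[O:5][CH:2]=[C:7]1C>>CC(=O)/[CH:8]=[C:7](\C)[CH:2]=[O:5]`?

As drawn, from left to right, this step is a four-electron ring opening of a 2H-oxete.

What stands on the left? A four-membered ring of O5, C2, C7 and C8, with the double bond C2-C7 inside it. The acetyl group stands on C8, which is a stereocentre; the methyl group stands on C7, and C2 carries a hydrogen.

What stands on the right? An open chain with an aldehyde group at one end, made up of C2 and O5, and the acetyl group at the other. In the new double bond between C7 and C8, the acetyl group and the methyl group lie on the same side as drawn, and the stereocentre at C8 is gone.

How do the bonds change between the two drawings? O5-C8 breaks, and no bond forms between atoms that are apart on the left. C2-C7 drops to a single bond. C7-C8 rises to a double bond, and O5-C2 rises to a double bond.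

Throughout this class one molecule becomes another; geometries, harmonic frequencies and energies are all computed at B3LYP-D3(BJ)/def2-SVP in the gas phase; the two reaction energies told here are taken between the reactant and the product, each at its lowest located minimum, as the product side's energy less the reactant side's; free energies are for ideal gases at 298.15 K, each species at 1 atm. This step has an electronic reaction energy of -29.7 kcal/mol; in free energy it stands at -30.5 kcal/mol: a correction of -0.8 kcal/mol. -0.8 kcal/mol is the entropy term by itself: with the count of molecules unchanged, translation carries over and rotation nearly so. Taking every class together, over 14,077 computed steps in which one molecule becomes another, none larger than 26 non-hydrogen atoms, the corrections centre on a median of 0.0 kcal/mol, with four in five between -1.7 kcal/mol and +2.8 kcal/mol; so a step of no known class is estimated by its electronic reaction energy unchanged, with 2.8 kcal/mol as the margin. Within the class, over 319 counted steps, the correction has its median at -1.3 kcal/mol; -2.0 kcal/mol to -0.7 kcal/mol holds four of five; this step lies inside that range. The finer rule puts the reaction energy in free energy of a further step of the class at its electronic reaction energy less 1.3 kcal/mol, margin 0.7 kcal/mol, as far as that range reaches from the median; it is the correction's spread that the margin measures: how accurate the reaction energy is at this level is another matter. Worked on this step, the rule by the count of molecules keeps -29.7 kcal/mol; computed: -30.5 kcal/mol; 0.8 kcal/mol apart, inside the count's margin of 2.8 kcal/mol. With the class known, -29.7 kcal/mol less 1.3 kcal/mol comes to -31.0 kcal/mol, which leaves 0.5 kcal/mol to the computed -30.5 kcal/mol, inside the class's margin of 0.7 kcal/mol; on this step the class's rule is the closer of the two.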